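Take `CC[C:3]#[N+:2][N-:8]C.CN(C)C(=O)[C:4]#[CH:1]>>CC[c:3]1[n:2][n:8](C)[cH:1][c:4]1C(=O)N(C)C` and name the bonds that have to be made: C3-C4 and N8-C1.

The step drawn here, read from left to right, is a 1,3-dipolar cycloaddition of a nitrile imine to an alkyne.

What are you looking at on the left? The nitrile imine `CC[C:3]#[N+:2][N-:8]C` offers a chain of three atoms, C3, N2 and N8, with a triple bond at C3-N2, a formal plus charge on N2 and a formal minus charge on N8. Its partner, the alkyne `[CH:1]#[C:4]C(=O)N(C)C`, has its triple bond at C4-C1.

And on the right? You have one molecule, the pyrazole `CCc1nn(C)cc1C(=O)N(C)C`, with a ring of five atoms and no formal charges.

Which bonds are gone? In the drawing, no pair of bonded atoms comes apart. C3-N2 is drawn triple on the left and double in the ring on the right, and C4-C1 is drawn triple on the left and double in the ring on the right.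

What sits at the reacting atoms? The ethyl group on C3 and the dimethylamide group on C4 end up on neighbouring ring atoms, and so do the methyl group on N8 and the hydrogen on C1.

Both reaction energies are taken between the separate, relaxed molecules of the two sides, the reactant side's energy being taken off the product side's; the class is one in which two molecules become one; a single level serves throughout, B3LYP-D3(BJ)/def2-SVP in the gas phase, for geometries and harmonic frequencies too; 298.15 K, every species an ideal gas at 1 atm. The electronic reaction energy of this step, -114.3 kcal/mol, becomes -94.0 kcal/mol in free energy: the correction amounts to +20.3 kcal/mol. The entropy term alone comes to +15.7 kcal/mol: the product is one molecule where two moved and turned freely, and that motion is now vibration; zero-point energy and thermal enthalpy make up the other +4.6 kcal/mol of the correction. Over all 22,021 computed steps in which two molecules become one, whatever their class, none larger than 28 non-hydrogen atoms, around a median of +18.1 kcal/mol, four in five of the corrections lie from +16.1 kcal/mol to +19.7 kcal/mol; so a step of no known class is estimated by its electronic reaction energy plus 18.1 kcal/mol, with 2.0 kcal/mol as the margin. That margin comes from the classes counted, most of them cycloadditions, and does not hold for every class: many steps that join two molecules add only about 15 kcal/mol. +20.0 kcal/mol is the median correction of 384 counted steps of this one class; four in five of them lie from +18.5 kcal/mol to +21.5 kcal/mol; the step told here stands inside that range. To estimate the reaction energy in free energy of a further step of this class, add 20.0 kcal/mol to its electronic reaction energy and allow 1.5 kcal/mol, as far as that range reaches from the median; the two margins come from how far the corrections scatter; the error of the level itself is in neither. On this step the coarser rule gives -96.2 kcal/mol against -94.0 kcal/mol computed: 2.2 kcal/mol apart, outside the coarser rule's margin of 2.0 kcal/mol. Worked with the class's median, -114.3 kcal/mol plus 20.0 kcal/mol comes to -94.3 kcal/mol, 0.3 kcal/mol from the computed -94.0 kcal/mol, inside the class's margin of 1.5 kcal/mol; the nearer estimate is the class's.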